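Student: I see several barriers quoted for one and the same step, so which number is the barrier?

Tutor: Let us start from the structures, before any number: `Clc1cccc(/[CH:6]=[S+:4]/[O-:1])c1.C[C:2]#[C:9]C(F)F>>C[C:2]1=[C:9](C(F)F)[O:1][S:4][C@@H:6]1c1cccc(Cl)c1`. On the left, C6 carries a hydrogen and a chlorophenyl ring, and it is double-bonded to S4. S4 bears a formal positive charge and is joined to O1, which bears a formal negative charge. In the alkyne, C2 carries a methyl group and C9 carries a difluoromethyl group.

As drawn, from left to right, this step is a 1,3-dipolar cycloaddition of a sulfine (a thiocarbonyl oxide) to an alkyne.

Two new bonds are needed, C6-C2 and O1-C9. C6-S4 drops to a single bond, and C2-C9, a triple bond as drawn, stands as a double bond in the product. The product ring holds five atoms: O1, S4, C6, C2 and C9.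

Two questions are now open. How high is the saddle point between these two ends? And what happens to that height each time we change the kind of energy we count in?

We need a convention for the first answer: unless something else is named, an energy here is an electronic energy at ωB97M-V/def2-TZVP on geometries from B3LYP-D3(BJ)/def2-SVP in the gas phase, and a barrier is counted from the complex of the two partners. For the bare electronic energy, the calculation finds a barrier of 24.4 kcal/mol in electronic energy above the complex of the two partners at ωB97M-V/def2-TZVP//B3LYP-D3(BJ)/def2-SVP in the gas phase.

The next term is zero-point energy. Zero-point energy is the vibrational energy that a molecule keeps even in its lowest vibrational state. With that term included, the step has a barrier of 24.7 kcal/mol in electronic energy with zero-point energy above the complex of the two partners at ωB97M-V/def2-TZVP//B3LYP-D3(BJ)/def2-SVP in the gas phase.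

Now take the enthalpy. In this kind of energy, the step has a barrier of 23.6 kcal/mol in enthalpy above the complex of the two partners at ωB97M-V/def2-TZVP//B3LYP-D3(BJ)/def2-SVP in the gas phase.

What does free energy do, with every mode treated as harmonic? The step then has a barrier of 28.0 kcal/mol in free energy (harmonic, 1 atm) above the complex of the two partners at ωB97M-V/def2-TZVP//B3LYP-D3(BJ)/def2-SVP in the gas phase. The same comparison can be made with the geometry method alone: going from electronic energy to free energy (harmonic, 1 atm) at B3LYP-D3(BJ)/def2-SVP in the gas phase raises the barrier, counted from the complex of the two partners, by 3.6 kcal/mol.

How much hangs on the treatment of the low modes? With those modes handled after Grimme, the calculation arrives at a barrier of 26.7 kcal/mol in free energy (low modes after Grimme, 1 atm) above the complex of the two partners at ωB97M-V/def2-TZVP//B3LYP-D3(BJ)/def2-SVP in the gas phase. The matching comparison reads like this: going from electronic energy to free energy (low modes after Grimme, 1 atm) at B3LYP-D3(BJ)/def2-SVP in the gas phase raises the barrier, counted from the complex of the two partners, by 2.3 kcal/mol.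

One choice remains, the standard state. For the harmonic treatment, the other standard state yields a barrier of 28.0 kcal/mol in free energy (harmonic, 1 M) above the complex of the two partners at ωB97M-V/def2-TZVP//B3LYP-D3(BJ)/def2-SVP in the gas phase. For the low-mode treatment, it yields a barrier of 26.7 kcal/mol in free energy (low modes after Grimme, 1 M) above the complex of the two partners at ωB97M-V/def2-TZVP//B3LYP-D3(BJ)/def2-SVP in the gas phase.

All of these describe one saddle point. Where does the step lead?

The step has a reaction energy of -45.3 kcal/mol in electronic energy between the minima at the two ends of the path at ωB97M-V/def2-TZVP//B3LYP-D3(BJ)/def2-SVP in the gas phase.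

The same path has a reaction energy of -52.4 kcal/mol in electronic energy between the minima at the two ends of the path at B3LYP-D3(BJ)/def2-SVP in the gas phase.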